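Exam question: for this one step, how far does the barrier differ from level to level when the structures stay those of a single optimisation?

The ring of atoms in which the bonds change can be read off the reaction as drawn: `CO[c:7]1[cH:9][cH:6]o[cH:5]1.C/[N:8]=[CH:3]/c1ccncc1>>CO[C:7]1=[CH:9][C@H:6]2O[C@@H:5]1[C@@H:3](c1ccncc1)[N:8]2C`. At the saddle point the reacting atoms form a ring of six, and the shape is endo. C5, C7, C9 and C6 belong to `COc1ccoc1`; N8 and C3 belong to `C/N=C/c1ccncc1`.

Two bonds form: C5-C3 and C6-N8. In the product, C7-C9 rises to a double bond, while C5-C7, C9-C6 and C3-N8 each drop to a single bond. The ring oxygen then bridges C5 and C6.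

The step drawn here, read from left to right, is a hetero-Diels-Alder reaction of a diene with a heterodienophile.

The saddle point and the minima on both sides were optimised at B3LYP-D3(BJ)/def2-SVP, and every other level is a single point on those geometries. What does each of those levels do to the barrier? How high is the barrier at each of them? And what becomes of the reaction energy?

Here the level is B3LYP-D3(BJ)/def2-SVP in the gas phase, energies are told in electronic energy and a barrier is measured from the separated molecules, save where something else is named.

The shifts come first, and the dispersion term opens them: at B3LYP-D3(BJ)/def2-SVP, in electronic energy, the D3(BJ) dispersion term lowers the barrier, counted from the separated molecules, by 12.9 kcal/mol. Next in the series of names, going from B3LYP-D3(BJ)/def2-SVP to B3LYP/6-31G(d)//B3LYP-D3(BJ)/def2-SVP, in electronic energy in the gas phase, raises the barrier, counted from the separated molecules, by 12.8 kcal/mol. Now to the levels that carry other names. For the first of these, going from B3LYP-D3(BJ)/def2-SVP to M06-2X/6-311+G(d,p)//B3LYP-D3(BJ)/def2-SVP, in electronic energy in the gas phase, raises the barrier, counted from the separated molecules, by 1.4 kcal/mol. Then, going from B3LYP-D3(BJ)/def2-SVP to PBE0-D3(BJ)/def2-TZVP//B3LYP-D3(BJ)/def2-SVP, in electronic energy in the gas phase, moves the barrier, counted from the separated molecules, by 0.2 kcal/mol: the two values count as about the same. The series of shifts closes as follows: going from B3LYP-D3(BJ)/def2-SVP to ωB97X-D/def2-TZVP//B3LYP-D3(BJ)/def2-SVP, in electronic energy in the gas phase, raises the barrier, counted from the separated molecules, by 6.3 kcal/mol.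

How high, then, is the barrier itself? The starting level carries a barrier that comes to 19.2 kcal/mol above the separated molecules, in electronic energy at B3LYP-D3(BJ)/def2-SVP in the gas phase. The term-free counterpart of that level carries a barrier that comes to 32.1 kcal/mol above the separated molecules, in electronic energy at B3LYP/def2-SVP//B3LYP-D3(BJ)/def2-SVP in the gas phase. The next single point has a barrier that comes to 32.0 kcal/mol above the separated molecules, in electronic energy at B3LYP/6-31G(d)//B3LYP-D3(BJ)/def2-SVP in the gas phase. Among the other names, the calculation arrives at a barrier that comes to 20.6 kcal/mol above the separated molecules, in electronic energy at M06-2X/6-311+G(d,p)//B3LYP-D3(BJ)/def2-SVP in the gas phase. The next name brings a barrier that comes to 19.4 kcal/mol above the separated molecules, in electronic energy at PBE0-D3(BJ)/def2-TZVP//B3LYP-D3(BJ)/def2-SVP in the gas phase. The series ends with a barrier that comes to 25.5 kcal/mol above the separated molecules, in electronic energy at ωB97X-D/def2-TZVP//B3LYP-D3(BJ)/def2-SVP in the gas phase.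

Now the reaction energies, taken in the same order. The starting level has a reaction energy that comes to -4.7 kcal/mol between the separate, relaxed molecules of the two sides, in electronic energy at B3LYP-D3(BJ)/def2-SVP in the gas phase. The next two single points have a reaction energy that comes to 6.7 kcal/mol between the separate, relaxed molecules of the two sides, in electronic energy at B3LYP/def2-SVP//B3LYP-D3(BJ)/def2-SVP in the gas phase and a reaction energy that comes to 5.9 kcal/mol between the separate, relaxed molecules of the two sides, in electronic energy at B3LYP/6-31G(d)//B3LYP-D3(BJ)/def2-SVP in the gas phase. The next one has a reaction energy that comes to -8.6 kcal/mol between the separate, relaxed molecules of the two sides, in electronic energy at M06-2X/6-311+G(d,p)//B3LYP-D3(BJ)/def2-SVP in the gas phase. The final two entries are a reaction energy that comes to -9.4 kcal/mol between the separate, relaxed molecules of the two sides, in electronic energy at PBE0-D3(BJ)/def2-TZVP//B3LYP-D3(BJ)/def2-SVP in the gas phase and a reaction energy that comes to -6.3 kcal/mol between the separate, relaxed molecules of the two sides, in electronic energy at ωB97X-D/def2-TZVP//B3LYP-D3(BJ)/def2-SVP in the gas phase.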